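Look at the structures as drawn, class. The diene `[CH2:4]=[CH:9][C:8](=[CH2:2])Cl` carries a chlorine on C8, and its two ends are C2 and C4. The other molecule is either `[CH2:7]=[C:6](Br)C(=O)OC` or `[CH2:7]=[C:6](F)C(=O)OC`: C6 bears the ester group and a halogen, and C7 is a bare methylene end. Two bonds form, C4-C7 and C2-C6, and a six-membered ring closes. What is changed? Only the halogen on C6: bromine in the bromo member, fluorine in the fluoro member. That halogen sits directly on an atom that gains a bond.

What would you expect from that? The forecaster reasoned that fluorine would push lone-pair density back into the double bond and partly undo the lowering of the empty orbital. It reasoned that bromine would donate much less and would be far more polarizable. The forecaster argued that the bromo partner should be the more electron-poor and more easily polarized one. The forecaster judged that the size of bromine on C6 would count for less than this electronic advantage. The forecaster concluded that the bromo member would have the lower barrier, and it expected a definite gap between the two.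

The level is ωB97M-V/def2-TZVP//B3LYP-D3(BJ)/def2-SVP in the gas phase and the energies are given in electronic energy, unless something else is named; a barrier is counted from the separated molecules. The blind forecast that the bromo member would have the lower barrier holds: the barrier in electronic energy above the separated molecules at ωB97M-V/def2-TZVP//B3LYP-D3(BJ)/def2-SVP in the gas phase for the fluoro member, 19.1 kcal/mol, is higher than that for the bromo member, 17.0 kcal/mol. As for the size of the gap, the blind forecast of 1.5 kcal/mol for the gap by which the bromo member would lie below the other, both barriers taken in electronic energy above the separated molecules at ωB97M-V/def2-TZVP//B3LYP-D3(BJ)/def2-SVP in the gas phase, came out 0.6 kcal/mol too small, which counts as a hit. The barrier in electronic energy above the separated molecules at ωB97M-V/def2-TZVP//B3LYP-D3(BJ)/def2-SVP in the gas phase of the bromo member lies 2.1 kcal/mol below that of the fluoro member.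

Now what do the two transition states look like? By bond order is meant the Wiberg bond order in the IAO basis, by charge the IAO charge, at B3LYP-D3(BJ)/def2-SVP. The halogen stands on C6, and C2-C6 forms at that carbon. How long is this bond at the saddle point? C2-C6 at the transition state of the bromo member, 2.49 Å, is longer than that bond at the transition state of the fluoro member, 2.41 Å. Next comes the methylene end, where the new bond is C4-C7. C4-C7 at the transition state of the bromo member, 2.07 Å, is shorter than that bond at the transition state of the fluoro member, 2.11 Å. Now look inside each member. In the fluoro member, C4-C7 at the transition state of the fluoro member, 2.11 Å, is shorter than C2-C6, 2.41 Å. In the bromo member, at the transition state of the bromo member, C2-C6 is less advanced than C4-C7. How far along the path do these saddle points sit? The transition state is early in both members.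

What charge sits on the carbon that bears the halogen? The charge on C6 at the transition state of the fluoro member, 0.23 e, is more positive than that at the transition state of the bromo member, -0.12 e. At the two ends of the diene, the two members are about the same in the charge on C4 and the charge on C2, all at the transition state. Where does the step end? The reaction energy in electronic energy between the separate, relaxed molecules of the two sides at ωB97M-V/def2-TZVP//B3LYP-D3(BJ)/def2-SVP in the gas phase for the fluoro member, -50.3 kcal/mol, and that for the bromo member, -51.2 kcal/mol, are about the same. That leaves the methylene carbon of the partner. The charge on C7 at the transition state of the fluoro member, -0.29 e, is more negative than that at the transition state of the bromo member, -0.25 e. And the charge on C7, does it go along with the barrier?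

In this pair the lower barrier in electronic energy above the separated molecules at ωB97M-V/def2-TZVP//B3LYP-D3(BJ)/def2-SVP in the gas phase goes with the less negative charge on C7 at the transition state.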